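I start with what is drawn. The first molecule is `Fc1ccc([C:2]#[N+:4][CH2-:8])cc1`. C2 carries the ring with the fluorine opposite it. C2 is triply bonded to N4, which bears the positive charge. N4 is bonded to C8, a methylene end with the negative charge. The second molecule is `C1[CH:3]=[CH:9]1`, a three-membered ring with one double bond, C3-C9, and one methylene group beside it. The product is `Fc1ccc([C:2]2=[N:4][CH2:8][C@H:9]3C[C@@H:3]23)cc1`. I commit to the bookkeeping. C2-C3 forms. C8-C9 forms. C3-C9 drops to a single bond, and C2-N4 drops to a double bond. A five-membered ring closes, and it shares two carbons with the small ring that stays.

How high is the climb, and how much energy comes out? The forecaster reasoned that the charged partner is a high-energy species that should react quickly even with plain alkenes. It thought that the aryl group should steady this partner somewhat, and that this should cost only some extra climb. The forecaster argued that the double bond of the small ring is weak and bent, so that little distortion should be needed to reach the saddle point. It expected a very small barrier. For the reaction energy, the forecaster reasoned that two new carbon-carbon bonds should be paid for with one weak pi bond and the delocalisation of the charged partner. It expected the opening of the ring's double bond to add further release, and it guessed a strongly negative value.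

Now I need an energy, and a convention comes with it: unless something else is named, an energy here is an electronic energy at ωB97M-V/def2-TZVP on geometries from B3LYP-D3(BJ)/def2-SVP in the gas phase, and a barrier is counted from the separated molecules. For this saddle point the calculation finds a barrier in electronic energy above the separated molecules at ωB97M-V/def2-TZVP//B3LYP-D3(BJ)/def2-SVP in the gas phase that comes to 1.6 kcal/mol. On the height: the blind forecast of 4.5 kcal/mol for the barrier in electronic energy above the separated molecules at ωB97M-V/def2-TZVP//B3LYP-D3(BJ)/def2-SVP in the gas phase was 2.9 kcal/mol too high. Across the whole step I get a reaction energy of -105.3 kcal/mol in electronic energy between the separate, relaxed molecules of the two sides at ωB97M-V/def2-TZVP//B3LYP-D3(BJ)/def2-SVP in the gas phase. The blind forecast of -78.0 kcal/mol for the reaction energy in electronic energy between the separate, relaxed molecules of the two sides at ωB97M-V/def2-TZVP//B3LYP-D3(BJ)/def2-SVP in the gas phase was 27.3 kcal/mol too high.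

One saddle point, several honest numbers. I walk through the kinds of energy. With vibrations at rest counted in, going from electronic energy to electronic energy with zero-point energy at B3LYP-D3(BJ)/def2-SVP in the gas phase moves the barrier, counted from the separated molecules, by 1.0 kcal/mol, which counts as about the same. Next, going from electronic energy to enthalpy at B3LYP-D3(BJ)/def2-SVP in the gas phase moves the barrier, counted from the separated molecules, by 0.5 kcal/mol, which counts as about the same. The free energy of activation is the difference in free energy between the saddle point and the starting molecules, thermal and entropic terms included. Here going from electronic energy to free energy (harmonic, 1 atm) at B3LYP-D3(BJ)/def2-SVP in the gas phase raises the barrier, counted from the separated molecules, by 12.0 kcal/mol. With the other treatment of the soft vibrations, going from electronic energy to free energy (low modes after Grimme, 1 atm) at B3LYP-D3(BJ)/def2-SVP in the gas phase raises the barrier, counted from the separated molecules, by 12.8 kcal/mol.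

Then the level, geometries unchanged: the barrier in electronic energy above the separated molecules in the gas phase, always with the saddle point and the minima on both sides as optimised at B3LYP-D3(BJ)/def2-SVP, comes to -1.0 kcal/mol at B3LYP-D3(BJ)/def2-SVP, 0.5 kcal/mol at B3LYP-D3(BJ)/def2-TZVP, -1.8 kcal/mol at PBE0-D3(BJ)/def2-SVP, 2.3 kcal/mol at ωB97X-D/def2-TZVP and 1.6 kcal/mol at ωB97M-V/def2-TZVP. One step in basis set alone: set against B3LYP-D3(BJ)/def2-SVP, B3LYP-D3(BJ)/def2-TZVP//B3LYP-D3(BJ)/def2-SVP raises the barrier, counted from the separated molecules, by 1.5 kcal/mol, both in electronic energy in the gas phase.

I finish with the standard state changed as well, where the computed result is a barrier in free energy (low modes after Grimme, 1 M) above the separated molecules at ωB97M-V/def2-TZVP//B3LYP-D3(BJ)/def2-SVP in the gas phase that comes to 12.5 kcal/mol.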